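`COC(=O)C[C@:3]12O[C@H:6]([CH:2]=[CH:8]1)[C:4](C(F)(F)F)=[C:5]2C(F)(F)F>>COC(=O)C[c:3]1o[cH:6][c:4](C(F)(F)F)[c:5]1C(F)(F)F.[CH:8]#[CH:2]`

`FC(F)(F)[C:4]1=[C:5](C(F)(F)F)[C@@:3]2(c3ccco3)O[C@@H:6]1[CH:2]=[CH:8]2>>FC(F)(F)[c:4]1[c:5](C(F)(F)F)[c:3](-c2ccco2)o[cH:6]1.[CH:8]#[CH:2]`

One class holds both reactions shown: taken from left to right as drawn, either one is a retro-Diels-Alder loss of an alkyne from a 7-oxanorbornadiene to a furan.

The single change between the two structures lies at C3: the (methoxycarbonyl)methyl member carries there a methylene group joined to a methyl ester, and the 2-furyl member carries a furan ring, bound to C3 through the ring carbon next to that ring's oxygen. On the left-hand side, each member is one bicyclic molecule in which three bridges link C3 and C6: a single oxygen atom, the C2-C8 double bond and the C4-C5 double bond. On the right-hand side, each member has two molecules: a furan, whose five-membered ring consists of the bridging oxygen with C3, C5, C4 and C6, and acetylene, made up of C8 and C2. In both members C3-C8 and C6-C2 break. No pair of atoms unbonded on the left-hand side is bonded on the right-hand side; the new bonds are multiple bonds between atoms already joined. C2-C8 is a triple bond on the right-hand side. With the furan drawn with localised bonds, C3-C5 rises to a double bond, C4-C6 rises to a double bond, and C5-C4 drops to a single bond. The changed group stands directly on C3, one of the atoms whose bonds change, and C3 still bears it on the right-hand side, as a furan ring carbon next to the oxygen and C5. C6, C2 and C8 carry no part of it, and the acetylene is one and the same molecule in both members.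

Right-hand side less left-hand side, taken between the separate, relaxed molecules of the two sides: that is either member's reaction energy; at neither level is a structure relaxed again: reactants and products stand as optimised at B3LYP-D3(BJ)/def2-SVP; only the level changes; the reaction energies stay electronic and in the gas phase; reaction energies are ranked with their signs, the more negative being the lower, and not ranked at 1.0 kcal/mol or less apart.

At B3LYP/def2-SVP the reaction energy of the (methoxycarbonyl)methyl member is 7.8 kcal/mol and that of the 2-furyl member 4.1 kcal/mol; the 2-furyl member's reaction energy is the lower of the two, by 3.7 kcal/mol.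

At B3LYP-D3(BJ)/def2-SVP the (methoxycarbonyl)methyl member shows a reaction energy of 14.3 kcal/mol, the 2-furyl member one of 11.1 kcal/mol; the 2-furyl member's reaction energy is the lower of the two, by 3.2 kcal/mol.

On paper, the 2-furyl member's reaction forwards and the (methoxycarbonyl)methyl member's backwards add up to an exchange, whose energy is the 2-furyl member's reaction energy less the (methoxycarbonyl)methyl member's.

The shifts from B3LYP/def2-SVP to B3LYP-D3(BJ)/def2-SVP are +6.5 kcal/mol (the (methoxycarbonyl)methyl member) and +7.0 kcal/mol (the 2-furyl member); the difference was -3.7 kcal/mol and becomes -3.2 kcal/mol: a change of 0.5 kcal/mol.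

The count for this class covers 202 pairs built from 157 reactions: this change of level shifts a reaction energy by 7.0 kcal/mol and the difference within a pair by 0.3 kcal/mol, median sizes; in eight pairs out of ten the difference changes by at most 0.9 kcal/mol; a lower member can be named at B3LYP/def2-SVP in 103 pairs: at B3LYP-D3(BJ)/def2-SVP the same member is lower in 98, the other in none, and the call is too close in 5; this pair is part of that count.

Looking ahead to the next pair of this class, take the difference at B3LYP-D3(BJ)/def2-SVP to be its value at B3LYP/def2-SVP: within 0.9 kcal/mol of that value eight times out of ten; in 98 of the 103 ranked pairs the lower member stays the same; the 0.3 kcal/mol of a difference compares with 7.0 kcal/mol for a reaction energy on its own: at least double; agreement between the two settings is counted; the accuracy of either level is a separate matter.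

This pair: a change of 0.5 kcal/mol in the difference, within the 0.9 kcal/mol that covers eight pairs in ten; the 2-furyl member stays the lower member, at B3LYP/def2-SVP and at B3LYP-D3(BJ)/def2-SVP.

How often such an estimate holds was counted on some computed cases of the class; for further cases it may hold less often.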